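`CS[C:3](=[S:9])[O:1][CH2:7]/[CH:5]=[CH:4]/C(=O)C(F)(F)F`

On a drawing like this I look at what hangs on the atoms that will react. C3 is a thiocarbonyl carbon: it carries a methylthio group, a double bond to S9 and a single bond to O1. O1 leads to C7, a methylene carbon, and C7 is attached to C5. C5 carries one hydrogen and a double bond to C4. C4 carries one hydrogen and a trifluoroacetyl group, a ketone carbonyl with a trifluoromethyl group on it. So S9 stands at one end of this chain and C4 at the other, and those are the two atoms to watch.

The whole change as drawn is `CS[C:3](=[S:9])[O:1][CH2:7]/[CH:5]=[CH:4]/C(=O)C(F)(F)F>>CS[C:3]([S:9][C@@H:4](C(=O)C(F)(F)F)[CH:5]=[CH2:7])=[O:1]`. As drawn, from left to right, this step is a [3,3] rearrangement of an O-allylic thiono compound to the S-allylic thiolo compound, drawn as one step. On the right-hand side S9 stands between C3 and C4. C3 holds the methylthio group and a double bond to O1. C4 keeps the trifluoroacetyl group and is drawn as a stereocentre, and C5 and C7 make up a vinyl group on it.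

Reading across the arrow, S9-C4 forms and O1-C7 breaks. In the same step S9-C3 drops to a single bond and C3-O1 rises to a double bond. C5-C4 drops to a single bond and C7-C5 rises to a double bond. What I want from the calculation is the height of the climb and the state of these bonds along the way.

For what comes next, unless the sentence names something else, read every energy as electronic energy at B3LYP-D3(BJ)/def2-SVP in the gas phase and every barrier as measured from the minimum at the reactant end of the path. By bond order is meant the Wiberg bond order in the IAO basis, by charge the IAO charge.

Start with S9 and C4, and with O1 and C7. The point at 3% of the stretch of the path in which the bonds change has an electronic energy at B3LYP-D3(BJ)/def2-SVP in the gas phase of 15.3 kcal/mol above the minimum at the reactant end of the path, with 2.78 Å for S9-C4 (bond order 0.05), 1.49 Å for O1-C7 (0.85).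

Where on this path does the transition state lie? The transition state is reached at 38% of the stretch of the path in which the bonds change. At that saddle point the reacting atoms form a ring of six atoms, a boat.

How high is the climb to it? The climb comes out as a 26.8 kcal/mol barrier in electronic energy above the minimum at the reactant end of the path at B3LYP-D3(BJ)/def2-SVP in the gas phase. Beside it stands a 33.8 kcal/mol barrier in electronic energy above the minimum at the reactant end of the path at ωB97M-V/def2-TZVP//B3LYP-D3(BJ)/def2-SVP in the gas phase.

And how far have the bond changes come at that saddle point? Judged by how far the bond changes have come at the transition state, 44% on average (under 40% early, over 60% late), the transition state is central; the per cent of the stretch says where it lies on the way, which is another measure.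

What do S9-C4 and O1-C7 look like there? The point at 38% of the stretch of the path in which the bonds change has an electronic energy at B3LYP-D3(BJ)/def2-SVP in the gas phase of 26.8 kcal/mol above the minimum at the reactant end of the path, with 2.57 Å for S9-C4 (bond order 0.29), 1.95 Å for O1-C7 (0.39).

Along the path the bonds change in one stage.

Now S9-C4 and O1-C7 once more. The point at 96% of the stretch of the path in which the bonds change has an electronic energy at B3LYP-D3(BJ)/def2-SVP in the gas phase of 10.4 kcal/mol above the minimum at the reactant end of the path, with 1.99 Å for S9-C4 (bond order 0.84), 2.55 Å for O1-C7 (0.02).

The point at 96% of that stretch is not the path's end: its energy stands 11.3 kcal/mol above the minimum at the product end of the path. The step as drawn has a -0.9 kcal/mol reaction energy in electronic energy between the minima at the two ends of the path at B3LYP-D3(BJ)/def2-SVP in the gas phase.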